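The bonds to be made and broken are read off the drawn reaction, `c1c2cc[nH]c2cc(-c2cnccc2/[CH:4]=[CH:1]/C(O)=O)c1.[CH:8]1=[CH:2]C[CH:5]=[CH:7]1.FC(F)(c1cc(C(F)(F)F)cc(c1)NC(=S)Nc1cc(cc(c1)C(F)(F)F)C(F)(F)F)F>>C1[C@H:2]2[C@H:1](C(O)=O)[C@H:4]([C@@H:5]1[CH:7]=[CH:8]2)c1c(-c2cc3[nH]ccc3cc2)cncc1.c1(cc(NC(=S)Nc2cc(C(F)(F)F)cc(c2)C(F)(F)F)cc(C(F)(F)F)c1)C(F)(F)F`: C4-C5 and C1-C2 form. Every pair of atoms bonded in the reactants remains bonded in the products. C1-C4 becomes a single bond, as do C5-C7 and C8-C2, and C7-C8 becomes double.

What sits on the reacting atoms? C1 carries the carboxylic acid group. C4 carries a pyridine ring, and the ring carbon next to that attachment bears an indole. C5 and C2 are both bonded to the methylene carbon of the cyclopentadiene. The diaryl thiourea, with four trifluoromethyl groups on its two aryl rings, is bonded to none of these atoms and appears unchanged among the products. The other product holds a six-membered carbon ring spanned by a methylene bridge, with one carbon-carbon double bond in the ring.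

In kind, the step is a Diels-Alder reaction of an unsaturated carbonyl compound with a thiourea beside it. The origin of the energies and structures is OrbMol v2 (a neural network potential). The potential was trained to match ωB97M-V with def2-TZVPD. A small network trained on related steps at the potential's target DFT level corrected geometries and energies alike.

C1 and C4 carry different groups. Are the two new bonds equally long at the transition state? The calculation places them at 2.09 Å for C4-C5 and 2.30 Å for C1-C2 at the saddle. Beside these stand C4-C5 at 1.57 Å at the product end of the path and C1-C2 at 1.56 Å at the path's end.

How much bonding do those distances carry? Here GFN2-xTB yielded the Wiberg bond orders. The new bonds show a bond order of 0.39 for C4-C5 at the saddle point and a bond order of 0.25 for C1-C2.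

And what of the bonds that carry double-bond character on one side of the drawing? The alkene of the substrate shows a bond order of 1.39 for C1-C4. Around the cyclopentadiene ring, the computed structure has a bond order of 1.41 for C5-C7, a bond order of 1.42 for C7-C8 and a bond order of 1.47 for C8-C2.

That leaves the energies: what is the barrier, and where does the step finish? For these, barriers are counted from the path's first minimum, as gas-phase electronic energy; at the start of the path the molecules form a single complex. For this step the computation returns a barrier of 17.0 kcal/mol. The step as a whole has a reaction energy of -19.5 kcal/mol from the first minimum to the last, the products staying together as one complex. The barrier starts from a single arrangement and conformer of the partners, and a lower one may exist. A hydrogen bond that is not drawn joins a hydrogen on nitrogen of the diaryl thiourea to a carbonyl oxygen at all three points. Not drawn is a hydrogen bond at all three points, from another hydrogen on nitrogen of the diaryl thiourea to a carbonyl oxygen. The carbonyl group on the alkene lies under the diene (endo), and the other approach is not told here.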